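A: In `C/[C:9]([CH3:7])=[CH:6]/[CH:4]=[N:1]/c1ccccc1Cl>>C[C:9](=[CH2:7])/[CH:6]=[CH:4]\[NH:1]c1ccccc1Cl`, H7-N1 forms and H7-C7 breaks.

B: And the heavy atoms between those two ends?

A: Read the two sides against each other. C7 starts as a methyl carbon on C9 and ends as a methylene end. C7-C9 rises to a double bond, and C6-C4 rises to a double bond. C9-C6 drops to a single bond, and C4-N1 drops to a single bond. H7 travels from C7 to N1, which carries the chlorinated benzene ring on both sides.

B: What class of step is that?

A: As drawn, from left to right, this step is a [1,5] sigmatropic shift of hydrogen from a methyl group, cis to the imine carbon and facing the lone pair of nitrogen, to the nitrogen of a 1-azadiene, giving a dienamine.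

B: Where were the structures found?

A: The saddle point and the minima on both sides were optimised at B3LYP-D3(BJ)/def2-SVP in the gas phase. Every other level here is a single point on those geometries.

B: Then the questions are open ones. How high is the barrier, where does the product stand against the reactant, and what does each further level give for these two numbers?

A: For the energies, unless something else is named, barriers are counted from the reactant at its lowest located minimum and given in electronic energy, in the gas phase, at B3LYP-D3(BJ)/def2-SVP.

B: How high is the barrier at the level of the geometry itself?

A: The calculation gives a barrier that comes to 25.3 kcal/mol above the reactant at its lowest located minimum, in electronic energy at B3LYP-D3(BJ)/def2-SVP in the gas phase.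

B: And once H7 has arrived on N1?

A: The step comes with a -0.5 kcal/mol reaction energy between the reactant and the product, each at its lowest located minimum, in electronic energy at B3LYP-D3(BJ)/def2-SVP in the gas phase.

B: Take M06-2X/def2-TZVP next. What is the barrier there?

A: On those geometries the calculation yields a barrier that comes to 28.4 kcal/mol above the reactant at its lowest located minimum, in electronic energy at M06-2X/def2-TZVP//B3LYP-D3(BJ)/def2-SVP in the gas phase.

B: And the two ends of the step?

A: They are separated by a 0.2 kcal/mol reaction energy between the reactant and the product, each at its lowest located minimum, in electronic energy at M06-2X/def2-TZVP//B3LYP-D3(BJ)/def2-SVP in the gas phase.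

B: What is the shift against the level of the geometry?

A: Going from B3LYP-D3(BJ)/def2-SVP to M06-2X/def2-TZVP//B3LYP-D3(BJ)/def2-SVP, in electronic energy in the gas phase, raises the barrier, counted from the reactant at its lowest located minimum, by 3.1 kcal/mol.

B: Now ωB97M-V/def2-TZVP, with the same three questions. What about the barrier?

A: On the same geometries the calculation arrives at a barrier that comes to 29.2 kcal/mol above the reactant at its lowest located minimum, in electronic energy at ωB97M-V/def2-TZVP//B3LYP-D3(BJ)/def2-SVP in the gas phase.

B: The two ends?

A: For these we have a 1.8 kcal/mol reaction energy between the reactant and the product, each at its lowest located minimum, in electronic energy at ωB97M-V/def2-TZVP//B3LYP-D3(BJ)/def2-SVP in the gas phase.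

B: And the shift?

A: Going from B3LYP-D3(BJ)/def2-SVP to ωB97M-V/def2-TZVP//B3LYP-D3(BJ)/def2-SVP, in electronic energy in the gas phase, raises the barrier, counted from the reactant at its lowest located minimum, by 3.9 kcal/mol.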